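`C1CC1[C:2]#[N+:4][O-:3].Clc1cccc([C:1]#[N:5])c1`

A: When these two molecules join into one ring, what happens along the way, bond by bond?

B: Two bonds have to be made, C2-N5 and O3-C1, and none has to be broken outright; the reaction as drawn is `C1CC1[C:2]#[N+:4][O-:3].Clc1cccc([C:1]#[N:5])c1>>Clc1cccc(-[c:1]2[o:3][n:4][c:2](C3CC3)[n:5]2)c1`. Take the two partners in turn. The left one is `[O-:3][N+:4]#[C:2]C1CC1`, and its core is a chain of three atoms: C2 is triple-bonded to N4, and N4 is singly bonded to O3, with a positive formal charge on N4 and a negative one on O3. C2 also carries a cyclopropyl group, a ring of three carbons. The right one is `[N:5]#[C:1]c1cccc(Cl)c1`, a benzene ring with a chlorine and, meta to it, a cyano group, in which C1 is triple-bonded to N5. Now read the new connections off the drawing: C2 at one end of the chain takes N5, and O3 at the other end takes C1, so a ring closes. The product is `Clc1cccc(-[c:1]2[n:5][c:2](C3CC3)[n:4][o:3]2)c1`. It holds a five-membered ring, with the cyclopropyl group on one ring carbon and the chlorinated benzene ring on another. Round that ring the atoms run O3, N4, C2, N5, C1, and back to O3. N4-O3, C2-N4 and N5-C1 remain as bonds of that ring. As drawn, from left to right, this step is a 1,3-dipolar cycloaddition of a nitrile oxide to a cyano group.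

To walk along the path, we need two terms settled. By bond order is meant the Wiberg bond order in the IAO basis, by charge the IAO charge. The setting, unless another is named: electronic energy, B3LYP-D3(BJ)/def2-SVP, the gas phase, with a barrier measured from the complex of the two partners.

Keep your eye on the atom pairs C2 and N5, and O3 and C1. At 26% of the stretch of the path in which the bonds change, the electronic energy at B3LYP-D3(BJ)/def2-SVP in the gas phase is 18.0 kcal/mol above the complex of the two partners, with C2-N5 at 2.13 Å (bond order 0.23), O3-C1 at 2.26 Å (0.18).

Where does the transition state lie? The transition state lies at 32% of the stretch of the path in which the bonds change.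

How high is that transition state? The calculation gives an 18.5 kcal/mol barrier above the complex of the two partners, in electronic energy at B3LYP-D3(BJ)/def2-SVP in the gas phase, and beside it stands a 19.7 kcal/mol barrier above the complex of the two partners, in electronic energy at ωB97M-V/def2-TZVP//B3LYP-D3(BJ)/def2-SVP in the gas phase.

How far have the two forming bonds come at that point? The two forming bonds have made 23% of their change in bond order at the transition state, on average: by that measure (under 40% early, over 60% late) it is early; where it lies on the way, in per cent of the stretch, is another measure. The path has a single stage.

Look again at C2-N5 and O3-C1. At 76% of the stretch of the path in which the bonds change, the electronic energy at B3LYP-D3(BJ)/def2-SVP in the gas phase is 13.9 kcal/mol below the complex of the two partners, with C2-N5 at 1.51 Å (bond order 1.02), O3-C1 at 1.77 Å (0.73). At 76% of that stretch the path is not yet at its end: the energy there lies 35.8 kcal/mol above the minimum at the product end of the path. Over the step as a whole the calculation finds a reaction energy that comes to -49.7 kcal/mol between the minima at the two ends of the path, in electronic energy at B3LYP-D3(BJ)/def2-SVP in the gas phase.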